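`Fc1ccccc1[C:5]#[N+:8][O-:2].FC(F)(F)[C:9]#[CH:3]>>Fc1ccccc1-[c:5]1[n:8][o:2][c:9](C(F)(F)F)[cH:3]1`

`Fc1ccccc1[C:5]#[N+:8][O-:2].CCO[C:9]#[CH:3]>>CCO[c:9]1[o:2][n:8][c:5](-c2ccccc2F)[cH:3]1`

The pair shown is made of two reactions of a single class: each time, from left to right as drawn, a 1,3-dipolar cycloaddition of a nitrile oxide to an alkyne.

Only one thing differs between the two drawings: the group on C9, a trifluoromethyl group in the trifluoromethyl member and an ethoxy group in the ethoxy member. Left-hand side, both members: the same nitrile oxide, with an ortho-fluorophenyl ring on C5, C5 triple-bonded to N8, and N8 carrying O2. N8 has the positive formal charge and O2 the negative one. Its partner is a terminal alkyne, C9 triple-bonded to C3, with C3 carrying the hydrogen. Right-hand side, both members: one molecule, a five-membered ring running C5, N8, O2, C9, C3 and back to C5. Two new bonds form, C5-C3 and O2-C9. No pair of bonded atoms comes apart. C5-N8 and C3-C9, triple on the left-hand side, are ring bonds on the right-hand side, and the formal charges on N8 and O2 are gone. The changed group sits directly on C9 on both sides of each reaction, so it stands on an atom whose bonds change. It is attached through carbon in the trifluoromethyl member and through oxygen in the ethoxy member. On the left-hand side, C9 is the alkyne carbon without the hydrogen; on the right-hand side, C9 is the ring carbon bonded to O2 and C3.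

Which member has the lower, that is the more negative, reaction energy is said only for differences above 1.0 kcal/mol; right-hand side less left-hand side, taken between the separate, relaxed molecules of the two sides: that is either member's reaction energy; what is compared throughout is the reaction energy at B3LYP-D3(BJ)/def2-SVP in the gas phase; the same structures, optimised at B3LYP-D3(BJ)/def2-SVP, are used for both kinds of energy, and the harmonic frequencies come from that level; each free energy is that of ideal gases at 1 atm and 298.15 K; two molecules end as one in both reactions: translation and rotation are given up for vibration, a loss of entropy that the free energy counts and the electronic energy does not.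

Taken in electronic energy, the reaction energy is -84.1 kcal/mol in the trifluoromethyl member's case and -90.7 kcal/mol in the ethoxy member's; the difference comes to 6.6 kcal/mol, and the lower value belongs to the ethoxy member.

In free energy the trifluoromethyl member shows a reaction energy of -66.9 kcal/mol, the ethoxy member one of -72.5 kcal/mol; the ethoxy member's reaction energy is the lower of the two, by 5.6 kcal/mol.

Subtracting the trifluoromethyl member's reaction energy from the ethoxy member's gives the energy of a formal exchange: the ethoxy member's reaction forwards, the trifluoromethyl member's backwards.

From electronic energy to free energy, +17.2 kcal/mol is the shift of the trifluoromethyl member's reaction energy and +18.2 kcal/mol that of the ethoxy member's; the difference was -6.6 kcal/mol and becomes -5.6 kcal/mol: a change of 1.0 kcal/mol.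

The count for this class covers 245 pairs built from 172 reactions: a reaction energy shifts by 17.8 kcal/mol in the median, a difference by 0.7 kcal/mol (sizes only); eight in ten differences change by 1.3 kcal/mol at most; of 156 pairs with a lower member in electronic energy, that member is still the lower in free energy in 143, the other one in none, and the call is too close in 13; the pairs counted for the class include this pair.

If a further pair from the class is to be judged, estimate the difference in free energy by the one in electronic energy; eight times out of ten the two lie within 1.3 kcal/mol; the ranking is kept in 143 of 156 ranked pairs; one reaction energy alone shifts by 17.8 kcal/mol in the median, at least double the 0.7 kcal/mol of a difference; whether the harmonic treatment is right in itself, these counts do not say.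

Carried over unchanged, this pair's difference would be off by 1.0 kcal/mol, within the 1.3 kcal/mol allowed; in electronic energy as in free energy, the lower reaction energy belongs to the ethoxy member.

How often such an estimate holds was counted on some computed cases of the class; for further cases it may hold less often.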